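How high is the barrier for this step, and what does its transition state look like: `Fc1ccc([C:6]#[N+:4][O-:7])cc1.Cl[CH:8]=[CH2:3]>>Fc1ccc([C:6]2=[N:4][O:7][C@H:8](Cl)[CH2:3]2)cc1`?

The forecaster pictured a linear three-atom dipole adding across a double bond in a pure bond-making event. It reasoned that nothing would break, so the step should give off a great deal of energy. It concluded that the transition state should sit early, and that both new bonds should still be long there.

Before we follow that reasoning further, let us read the drawing together. As drawn, from left to right, this step is a 1,3-dipolar cycloaddition of a nitrile oxide to an alkene. Partner A is `[O-:7][N+:4]#[C:6]c1ccc(F)cc1`, which bears N4, C6 and O7, and partner B is `[CH2:3]=[CH:8]Cl`, which bears C3 and C8. In partner A, C6 carries the fluorinated benzene ring and is triple-bonded to N4, which in turn is bonded to O7. N4 carries a formal positive charge and O7 a formal negative one. In partner B, C3 is the methylene end of the double bond and C8 carries the chlorine. Two bonds form: C6-C3 and O7-C8. C3-C8 drops to a single bond, and C6-N4 drops to a double bond. The product holds a five-membered ring, which carries the aryl group on one carbon and the chlorine on another.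

Back to the forecaster, then, and to the lengths of the two new bonds. The forecaster reasoned that the larger orbital coefficient of the alkene should sit on C3, and that C6 should be the electrophilic end of the dipole. It expected that pair of atoms to interact most strongly, and it expected C6-C3 to be clearly shorter than O7-C8 at the transition state.

Then the barrier. The forecaster reasoned that the aryl group on C6 would stabilize the dipole and raise the barrier somewhat. It expected the chlorine on the alkene to activate or deactivate it only weakly. It argued that bringing two molecules into one tight cyclic transition state should add an entropic penalty to the free energy. The forecaster concluded with one figure for that barrier, counted from the separated molecules.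

Now we can go to the calculation, and we take the geometry of the saddle point to begin with, bond by bond. On the carbon side the optimised structure has C6-C3 measuring 2.18 Å at the transition state. The forecast of 2.15 Å for C6-C3 turned out 0.03 Å too short, which counts as a hit. On the oxygen side the same saddle point has O7-C8 measuring 2.39 Å. The forecast of 2.45 Å for O7-C8 turned out 0.06 Å too long, which counts as a hit. To judge those lengths, look at the finished ring, which has C6-C3 measuring 1.51 Å at the product end of the path and O7-C8 measuring 1.40 Å.

A second measure helps here: bond orders are Wiberg bond orders in the IAO basis and charges are IAO charges, at B3LYP-D3(BJ)/def2-SVP. At the saddle point the new bonds show a bond order of 0.32 for C6-C3 at the transition state and a bond order of 0.20 for O7-C8. C6-C3 has covered 32% of the way to its product bond order, and O7-C8 has covered 20% of the way to its product bond order. The two forming bonds have made 26% of their change in bond order on average. The blind forecast that the transition state would be early holds: this is an early transition state. The bonds that the partners brought along stand at a bond order of 2.04 for C6-N4 at the transition state, a bond order of 1.64 for C3-C8 and a bond order of 1.42 for O7-N4. The path has a single stage, and along the path C6-C3 changes before O7-C8. Charge moves between the partners as well: partner A has taken up 0.03 e of charge at the transition state, and partner B has given up 0.03 e of charge at the transition state.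

Now the energies, and with them the convention they follow: unless something else is named, an energy here is a free energy (low modes after Grimme, 1 M) at ωB97M-V/def2-TZVP on geometries from B3LYP-D3(BJ)/def2-SVP in the gas phase and a barrier is counted from the separated molecules. Begin with what it costs to bend the partners into shape and what they give back to each other. The 18.3 kcal/mol of electronic energy to distort partner A, the 4.1 kcal/mol of electronic energy to distort partner B and the electronic interaction energy of -12.9 kcal/mol between them add up to the barrier of 9.5 kcal/mol in electronic energy above the separated molecules at B3LYP-D3(BJ)/def2-SVP in the gas phase. Next, a check on the medium: the barrier, counted from the separated molecules, moves by 0.4 kcal/mol on the way from the gas phase into the SMD (solvation model based on density) continuum model of acetonitrile, at B3LYP-D3(BJ)/def2-SVP, in electronic energy: the two values count as about the same. From end to end, the step has a reaction energy of -37.7 kcal/mol between the separate, relaxed molecules of the two sides, in free energy (low modes after Grimme, 1 M) at ωB97M-V/def2-TZVP//B3LYP-D3(BJ)/def2-SVP in the gas phase.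

That leaves the height of the climb in free energy. Keeping the structures of the saddle point and of the minima on both sides as B3LYP-D3(BJ)/def2-SVP gave them, the barrier in free energy (low modes after Grimme, 1 M) above the separated molecules in the gas phase is 20.8 kcal/mol at B3LYP-D3(BJ)/def2-SVP, 25.7 kcal/mol at B3LYP/6-31G(d), 22.8 kcal/mol at PBE0-D3(BJ)/def2-TZVP, 25.1 kcal/mol at ωB97X-D/def2-SVP and 25.7 kcal/mol at ωB97M-V/def2-TZVP. The blind forecast of 26.0 kcal/mol for the barrier in free energy (low modes after Grimme, 1 M) above the separated molecules at ωB97M-V/def2-TZVP//B3LYP-D3(BJ)/def2-SVP in the gas phase turned out 0.3 kcal/mol too high, which counts as a hit.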